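`O=[S:6]1(=O)[CH2:4][CH:7]=[CH:9][C@@H:5]1c1cccc(F)c1`

The reactant is a cyclic sulfone with a five-membered ring, and its two carbons next to sulfur differ. Sulfur S6 carries two oxygens and stands between C4 and C5. C4 is a plain methylene carbon with two hydrogens. C5 is a stereocentre with one hydrogen and a phenyl group, and that phenyl group bears a fluorine meta to its point of attachment. C4 is bonded to C7, C5 is bonded to C9, and C7 and C9 share the one carbon-carbon double bond of the ring, each with one hydrogen.

The reaction as drawn is `O=[S:6]1(=O)[CH2:4][CH:7]=[CH:9][C@@H:5]1c1cccc(F)c1>>O=[S:6]=O.Fc1cccc(/[CH:5]=[CH:9]\[CH:7]=[CH2:4])c1`. One molecule gives two: sulfur dioxide, `O=[S:6]=O`, and an open chain of four carbons with the fluorophenyl group at one end, `[CH2:4]=[CH:7]/[CH:9]=[CH:5]\c1cccc(F)c1`. Read across the arrow, C4-S6 breaks and C5-S6 breaks, so sulfur departs with its two oxygens and neither of its carbon neighbours. In the carbon chain, C4-C7 rises to a double bond, C9-C5 rises to a double bond, and C7-C9 drops to a single bond. No bond forms between atoms that were unbonded in the reactant. Each of C4 and C5 thus exchanges its bond to sulfur for a double bond to its carbon neighbour. C4 ends as a terminal methylene carbon. C5 is no longer a stereocentre, and the product's C5-C9 double bond is drawn with the fluorophenyl group and C7 on one side. None of the bonds of the fluorophenyl group changes, and neither do the two sulfur-oxygen bonds. No atom bears a formal charge in any of the three structures.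

How high is the saddle point that joins these structures?

Each number in a solvent rests on single points at the gas-phase geometries, in electronic energy at B3LYP-D3(BJ)/def2-SVP, and is set against the gas phase; the barrier is counted from the minimum at the reactant end of the path; up to 0.5 kcal/mol counts as about the same. For this loss of sulfur dioxide the calculation gives a barrier of 18.8 kcal/mol in the gas phase. Acetonitrile raises the barrier by 1.9 kcal/mol in the conductor-like model and raises it by 1.8 kcal/mol in SMD. Toluene raises the barrier by 1.1 kcal/mol in the conductor-like model and raises it by 0.8 kcal/mol in SMD. In the conductor-like model the barrier comes out 0.8 kcal/mol higher in acetonitrile than in toluene. The charges are IAO charges. The labelled atoms are the sulfur S6 and the four carbons C4, C5, C7 and C9 as drawn, at which C4-S6 and C5-S6 break, C4-C7 and C9-C5 rise to double bonds, and C7-C9 drops to a single bond. Signs aside, the labelled atoms bear 0.64 e less charge at the transition state than at the reactant end of the path. Of every 100 steps computed alike whose labelled atoms bear over 0.10 e less charge, signs aside, at the transition state, acetonitrile in the conductor-like model lowers the barrier in 31, leaves it about the same in 37 and raises it in 32: this step is one of the 32 with the higher barrier; in SMD acetonitrile raises this step's barrier. With the geometries unchanged, a better level, ωB97M-V/def2-TZVP, gives this step a gas-phase barrier of 34.3 kcal/mol.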